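I start at the reactant end of the path, with the two molecules as drawn. The whole step reads `C=C/[CH:9]=[N+:7](/C)[O-:2].C/[CH:8]=[CH:5]/C(F)(F)F>>C=C[C@H:9]1[N:7](C)[O:2][C@H:8](C)[C@H:5]1C(F)(F)F`. As drawn, from left to right, this step is a 1,3-dipolar cycloaddition of a nitrone to an alkene.

I take the left molecule on its own: `C=C/[CH:9]=[N+:7](/C)[O-:2]`. C9 carries one hydrogen and a vinyl group. C9 is double-bonded to N7. N7 carries a methyl group and the formal plus. O2 is bonded to N7 and carries the formal minus.

Now the right molecule: `C/[CH:8]=[CH:5]/C(F)(F)F`. C8 and C5 share the double bond. C8 carries a methyl group. C5 carries the trifluoromethyl group.

Next I read the product side: `C=C[C@H:9]1[N:7](C)[O:2][C@H:8](C)[C@H:5]1C(F)(F)F`. I walk round the ring: C9 to N7, N7 to O2, O2 to C8, C8 to C5, C5 back to C9. That makes a ring of five atoms. The vinyl group is on C9, and the methyl group is on N7. The product as drawn has stereocentres at C9, C8 and C5.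

So I can name the changes. Two bonds form: C9-C5 and O2-C8. C9-N7 drops to a single bond. C5-C8 drops to a single bond. N7-O2 is drawn single on both sides.

In the calculation, the reacting atoms form a ring of five atoms at the transition state. Its shape is endo, with the methyl group on the alkene as the reference group.

Now I fix how I read the energies. Unless the sentence names something else, read every energy as electronic energy at B3LYP-D3(BJ)/def2-SVP in the gas phase and every barrier as measured from the complex of the two partners. The bonds need a measure as well. By bond order is meant the Wiberg bond order in the IAO basis, by charge the IAO charge.

I look at the pairs C9-C5 and O2-C8. 1% into the stretch of the path in which the bonds change, the electronic energy at B3LYP-D3(BJ)/def2-SVP in the gas phase stands at 8.3 kcal/mol above the complex of the two partners; C9-C5 is 2.90 Å long (bond order 0.03), O2-C8 is 2.52 Å long (0.06).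

Where does the transition state lie? 55% of the stretch of the path in which the bonds change lies before the transition state. How far have the bond changes come at that point? Judged by how far the bond changes have come at the transition state, 42% on average (under 40% early, over 60% late), the transition state is central; the per cent of the stretch says where it lies on the way, which is another measure. How high does that point stand? The climb comes out as a barrier that comes to 21.1 kcal/mol above the complex of the two partners, in electronic energy at B3LYP-D3(BJ)/def2-SVP in the gas phase. Beside it stands a barrier that comes to 22.9 kcal/mol above the complex of the two partners, in electronic energy at ωB97M-V/def2-TZVP//B3LYP-D3(BJ)/def2-SVP in the gas phase. The path has a single stage.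

Beyond the saddle point, the pairs to read stay C9-C5 and O2-C8. 76% into the stretch of the path in which the bonds change, the electronic energy at B3LYP-D3(BJ)/def2-SVP in the gas phase stands at 14.2 kcal/mol above the complex of the two partners; C9-C5 is 2.01 Å long (bond order 0.64), O2-C8 is 1.72 Å long (0.71).

At 76% of that stretch the path is not yet at its end: the energy there lies 26.7 kcal/mol above the minimum at the product end of the path. The calculation gives a reaction energy that comes to -12.5 kcal/mol between the minima at the two ends of the path, in electronic energy at B3LYP-D3(BJ)/def2-SVP in the gas phase.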